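On seeing the two structures, the forecaster thought of a hydride shift coupled to a proton transfer. Let us draw what it saw. The reactant is `O=CNCC(O)C=O` and the product is `O=CNCC(=O)CO`, and with labels the step is `O=CNC[CH:1]([OH:7])[CH:5]=[O:2]>>O=CNC[C:1](=[O:7])[CH2:5][OH:2]`. C1 carries H1 and the hydroxyl group O7-H7, and next to it sits the aldehyde carbon C5 with its oxygen O2. C1-H1 breaks and C5-H1 forms. O7-H7 breaks and O2-H7 forms. C1-O7 rises to a double bond, and C5-O2 drops to a single bond. The formamide arm on the methylene next to C1 appears unchanged on both sides of the arrow.

Now the reasoning. The forecaster pictured both hydrogens moving at once in a compact arrangement. It reasoned that the migrating H1 would have to pass through a bridging position where neither carbon would grip it well. It argued that the new carbonyl at C1 could form completely only once the hydroxyl hydrogen had left as well. The forecaster judged the formamide arm to be a spectator that should leave the barrier untouched. From all this it expected a demanding climb for an uncatalysed step.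

For the look of the transition state, the forecaster assumed that the two ends of the path would be almost balanced in energy. It inferred that the saddle point should then be central, with H1 expected about midway between the two carbons and C1-H1 stretched accordingly. The forecaster thought the transfer between the two oxygens would be the easier of the two events. It concluded that H7 should already be close to O2 at the top of the path.

We turn to the computed path and begin with geometry. In the optimised saddle point the reacting atoms form a ring of six atoms, and the structure has a single imaginary frequency of 1034i cm-1. We take the carbon side of the ring, starting from C1-H1 at 1.11 Å at the reactant end of the path. At the top we find C1-H1 at 1.54 Å at the transition state and C5-H1 at 1.30 Å. On that stretched bond, the forecast of 1.40 Å for C1-H1 came out 0.14 Å too short, which counts as a hit.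

Next comes the oxygen side of the ring, where H7 travels. The saddle point shows O7-H7 at 1.08 Å and O2-H7 at 1.50 Å. The forecast of 1.20 Å for O2-H7 came out 0.30 Å too short.

How far have the bonds come in electronic terms? A word on conventions for this: charges are IAO charges and bond orders are Wiberg bond orders in the IAO basis, at B3LYP-D3(BJ)/def2-SVP. For the hydrogen on carbon, C1-H1 has made 67% of its change in bond order at the transition state, and C5-H1 has made 55% of its change in bond order. For the hydrogen on oxygen, O7-H7 has made 29% of its change in bond order, and O2-H7 has made 27% of its change in bond order. As for the sequence, along the path C1-H1 changes before O7-H7, and along the path O7-H7 and O2-H7 change together. Across the set, the four forming and breaking bonds have made 44% of their change in bond order on average at the transition state. Concerning the place of the saddle point on the path, the blind forecast that the transition state would be central holds: this is a central transition state.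

That leaves the height of the climb. Before we write an energy on the board, we fix the convention: unless something else is named, an energy here is an electronic energy at ωB97M-V/def2-TZVP on geometries from B3LYP-D3(BJ)/def2-SVP in the gas phase, and a barrier is counted from the minimum at the reactant end of the path. Between the two minima the calculation finds a reaction energy of -3.6 kcal/mol in electronic energy between the minima at the two ends of the path at ωB97M-V/def2-TZVP//B3LYP-D3(BJ)/def2-SVP in the gas phase. At this level the step is more downhill than the forecaster's guess of almost balanced ends. For the climb itself we obtain a barrier in electronic energy above the minimum at the reactant end of the path at ωB97M-V/def2-TZVP//B3LYP-D3(BJ)/def2-SVP in the gas phase that comes to 43.0 kcal/mol. Set against that number, the blind forecast of 50.0 kcal/mol for the barrier in electronic energy above the minimum at the reactant end of the path at ωB97M-V/def2-TZVP//B3LYP-D3(BJ)/def2-SVP in the gas phase came out 7.0 kcal/mol too high.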